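Let us put the drawing on the board and take up the first thought it prompts: `[CH2:4]=[CH:7]C(=O)NCCOc1ccc(Oc2c(-c3ccc(cc3)F)sc3cc(ccc23)O)cc1.C1(CCCCC1)[C:2]#[N+:9][O-:1]>>[CH2:4]1[C@@H:7]([O:1][N:9]=[C:2]1C1CCCCC1)C(NCCOc1ccc(Oc2c3c(sc2-c2ccc(cc2)F)cc(cc3)O)cc1)=O`. The forecaster pictured both new bonds forming in a single step. As drawn, the step is a cycloaddition of a nitrile oxide to a terminal alkene. The forecaster was given the structures, the changing bonds, the method and the questions, and no number.

We can read the drawing together. In the substrate, C7 bears the amide carbonyl and C4 is the terminal carbon of the alkene. In the cyclohexyl nitrile oxide, C2 bears the cyclohexyl ring and is triply bonded to N9, which carries O1. On the right, C4-C2 forms, C7-O1 forms, C4-C7 becomes a single bond, and C2-N9 becomes a double bond.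

We take the two forming bonds at the saddle point. The forecaster reasoned that C4-C2 should be the shorter of the two because overlap between carbon orbitals should be better. It thought that C4 would be easy to reach as well. The forecaster argued that C7-O1 should be the longer one because C7 would carry the amide group and oxygen would be the harder terminus.

Now for the height of the barrier. The forecaster reasoned that the linear nitrile oxide would have to bend and that this bending would set the cost. It argued that the alkyl group on the dipole should raise its frontier orbitals slightly. It argued that the conjugating amide should lower the alkene acceptor orbital and that both effects should help. It assumed that in the gas phase an attraction between the cyclohexyl ring and the substrate would help too. It concluded that the barrier should sit somewhat below that of the parent dipole with ethylene.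

We turn now to the calculation.

Both energies and geometries were taken from a neural network potential, OrbMol v2. The potential imitates ωB97M-V/def2-TZVPD. Geometries and energies both include a correction from a small network trained on related steps at the potential's target DFT level. Barriers count from the isolated molecules, in gas-phase electronic energy.

How high is the climb? This step comes out with a barrier of 10.0 kcal/mol. The blind forecast of 9.0 kcal/mol for the barrier lay 1.0 kcal/mol too low. For the step as a whole, the calculation shows a reaction energy that comes to -50.5 kcal/mol between the separated, relaxed molecules of the two sides. The path was traced from one initial conformer.

Back to the geometry. GFN2-xTB yielded the Wiberg bond orders and the charges. We note a bond order of 1.64 for C4-C7 at the transition state, a bond order of 2.10 for C2-N9 and a bond order of 1.37 for N9-O1. For scale, the two new bonds stand at a C4-C2 distance of 1.51 Å at the product end of the path and a C7-O1 distance of 1.43 Å at the product end of the path.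

The carbon-carbon contact shows a bond order of 0.30 for C4-C2 at the saddle beside C4-C2 of length 2.13 Å at the saddle. The guess of 2.22 Å for C4-C2 was 0.09 Å too long. On the carbon-oxygen side we read a bond order of 0.19 for C7-O1 beside a C7-O1 length of 2.25 Å at the saddle. The forecast of 2.40 Å for C7-O1 lay 0.15 Å too long. The drawing leaves out a hydrogen bond from a hydrogen on nitrogen to O1, present at the start and at the end.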